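At the reactant end of the path two separate molecules lie side by side: the alkane `CCC`, with labels `C[CH2:9][CH3:8]`, and the diazene `[H]/N=N\[H]`, with labels `[H]/[N:5]=[N:7]\[H]`. In the alkane, C9 is the middle carbon and carries H9; its neighbour C8 is a methyl carbon and carries H8. The second methyl group takes no part. In the diazene, N5 and N7 are joined by a double bond, and each nitrogen carries one hydrogen of its own.

The products are `[CH2:8]=[CH:9]C` and `[NH2:5][NH2:7]`, and a comparison of the drawn structures gives the list of changes. Both named hydrogens pass from carbon to nitrogen. C9-H9 breaks and C8-H8 breaks. H9-N7 forms and H8-N5 forms. C9-C8 rises to a double bond, and N7-N5 drops to a single bond. The whole event is written as `C[CH2:9][CH3:8].[H]/[N:5]=[N:7]\[H]>>C[CH:9]=[CH2:8].[NH2:5][NH2:7]`. The atoms involved are C9, H9, N7, N5, H8 and C8, and at the transition state the reacting atoms form a ring of six.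

Several matters are open. Do the two hydrogens cross in one stage of the path, or is there a resting place between them? Where in the stretch of bond changes does the transition state lie? Which of the two new bonds to nitrogen has come further there? How high is the barrier?

Two conventions are needed for what comes next. On the bonds, by bond order is meant the Wiberg bond order in the IAO basis, by charge the IAO charge. On the energies, unless something else is named, an energy here is an electronic energy at B3LYP-D3(BJ)/def2-SVP in the gas phase, and a barrier is counted from the complex of the two partners.

The place to start looking is the beginning of the stretch, with attention to the distance of each hydrogen from its nitrogen and to the state of the two bonds from carbon to hydrogen. In the computed path, at 2% of the stretch of the path in which the bonds change the electronic energy at B3LYP-D3(BJ)/def2-SVP in the gas phase is 9.8 kcal/mol above the complex of the two partners, with H9-N7 at 1.88 Å (bond order 0.06), H8-N5 at 1.93 Å (0.05), C9-H9 at 1.10 Å (0.89), C8-H8 at 1.10 Å (0.92).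

As for the shape of the profile, the path has a single stage. The next thing to locate is the top. According to the calculation, the transition state lies at 56% of the stretch of the path in which the bonds change, and judged by how far the bond changes have come, the transition state is central.

At that top the two hydrogens sit between carbon and nitrogen, and the question of the two new bonds can be put. For these, H9-N7 is further along than H8-N5 at the transition state. The midpoints of the two new bonds give a further mark on the path: H9-N7 reaches half of its change at 52% of the stretch of the path in which the bonds change, and H8-N5 reaches half of its change at 57% of that stretch.

Now the height. The path itself has a barrier in electronic energy above the complex of the two partners at B3LYP-D3(BJ)/def2-SVP in the gas phase that comes to 37.8 kcal/mol. A single-point energy on the same geometries yields a barrier in electronic energy above the complex of the two partners at ωB97M-V/def2-TZVP//B3LYP-D3(BJ)/def2-SVP in the gas phase that comes to 47.1 kcal/mol.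

Beyond the top, the points of interest are the same four contacts, now read from the product side: how close each hydrogen stands to its nitrogen, and what remains between it and the carbon it left. On this side of the path, at 74% of the stretch of the path in which the bonds change the electronic energy at B3LYP-D3(BJ)/def2-SVP in the gas phase is 24.2 kcal/mol above the complex of the two partners, with H9-N7 at 1.04 Å (bond order 0.81), H8-N5 at 1.05 Å (0.79), C9-H9 at 1.70 Å (0.11), C8-H8 at 1.67 Å (0.13).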